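`C[C:4](=[O:8])[C:7](c1ccco1)=[C:9]=[O:2].C[CH:5]=[O:3]>>C[C:4]1=[C:7](c2ccco2)[C:9](=[O:2])[O:3][C@H:5](C)[O:8]1`

`CC[C:7](=[C:9]=[O:2])[C:4](C)=[O:8].C[CH:5]=[O:3]>>CC[C:7]1=[C:4](C)[O:8][C@@H:5](C)[O:3][C:9]1=[O:2]`

As drawn, from left to right, either reaction is a [4+2] cycloaddition of an alpha-oxoketene with a carbonyl compound to a 1,3-dioxin-4-one.

A single swap separates the two reactions, and it sits on C7: a 2-furyl group, which is a furan ring bonded through the carbon next to its ring oxygen, in the 2-furyl member, an ethyl group in the ethyl member. The rest of the drawing is shared. Each member starts from an alpha-oxoketene. C9 is the ketene carbon, double-bonded to C7 and to O2, and C7 also carries an acetyl group, whose carbonyl carbon C4 holds O8 and a methyl group. The partner in both is acetaldehyde, with carbonyl carbon C5 and oxygen O3. Two bonds form: O8-C5 and C9-O3. No bond breaks as drawn. O8-C4, C7-C9 and C5-O3 each drop to a single bond, and C4-C7 rises to a double bond. C7 takes neither new bond, but it is directly attached to C9, an end of the new C9-O3 bond, and the varied group hangs on that atom. Each product has a six-membered ring. Going round it, the atoms are C4, C7, C9, O3, C5 and O8. O2 stands on C9 as a carbonyl oxygen, C5 bears a hydrogen and a methyl group, and C7 bears the 2-furyl or ethyl group.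

Every barrier below is an electronic energy in the gas phase; the two barriers have one kind of zero: the separated molecules; one set of geometries, from B3LYP-D3(BJ)/def2-SVP, serves both levels; gaps of 1.0 kcal/mol or less are left uncalled.

The barriers at M06-2X/def2-TZVP are 6.7 kcal/mol for the 2-furyl member and 7.9 kcal/mol for the ethyl member; the 2-furyl member's is the lower by 1.2 kcal/mol.

The 2-furyl member comes to a barrier of 4.4 kcal/mol at ωB97M-V/def2-TZVP, the ethyl member to one of 6.3 kcal/mol; the gap is 1.9 kcal/mol, and the lower barrier is the 2-furyl member's.

The change from M06-2X/def2-TZVP to ωB97M-V/def2-TZVP moves the 2-furyl member's barrier by -2.3 kcal/mol and the ethyl member's by -1.6 kcal/mol: the gap (the ethyl member's barrier less the 2-furyl member's) goes from +1.2 kcal/mol to +1.9 kcal/mol and so moves by 0.7 kcal/mol.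

Among 628 counted pairs that 377 reactions of the class form, by size, the median move is 1.3 kcal/mol for a barrier and 0.3 kcal/mol for a gap, and eight gaps of ten move by 0.6 kcal/mol or less; where the gap is called at M06-2X/def2-TZVP, in 302 pairs, the order holds at ωB97M-V/def2-TZVP in 245, turns in none and is too close to call in 57; the count holds this pair too.

Should a further pair of this class come up, carry the gap over from M06-2X/def2-TZVP to ωB97M-V/def2-TZVP unchanged and allow 0.6 kcal/mol, which covers eight cases of ten; the barriers themselves move at least twice as far: 1.3 kcal/mol in the median against 0.3 kcal/mol; the 0.6 kcal/mol comes from the spread of the gaps' moves and holds nothing of the error of either level.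

This pair's own move of the gap, 0.7 kcal/mol, lies beyond the 0.6 kcal/mol of eight in ten; the pair's order holds: the 2-furyl member has the lower barrier at M06-2X/def2-TZVP and at ωB97M-V/def2-TZVP.

How often such an estimate holds was counted on some computed cases of the class; for further cases it may hold less often.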